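`COC(=O)[C:7]1=[CH:9][C@@H:6]2[C:5](=O)[O:4][C@H:11]1[CH:1]=[C:2]2c1ccco1`

Two bonds have to break, C6-C5 and C11-O4, and no bond forms between atoms that start apart: `COC(=O)[C:7]1=[CH:9][C@@H:6]2[C:5](=O)[O:4][C@H:11]1[CH:1]=[C:2]2c1ccco1>>COC(=O)[c:7]1[cH:9][cH:6][c:2](-c2ccco2)[cH:1][cH:11]1.O=[C:5]=[O:4]`. The step drawn here, read from left to right, is a retro-Diels-Alder loss of carbon dioxide from the bicyclic adduct of a 2-pyrone and an alkyne.

Take the left side as drawn. It is one molecule, built on a six-membered carbon ring that runs C7, C9, C6, C2, C1, C11 and back to C7. Two double bonds stand in that ring, C9-C7 and C2-C1. C6 and C11 are the bridgeheads, and each carries one hydrogen. Between them spans a bridge of two atoms: C5, a carbonyl carbon, sits on C6, O4 sits on C11, and C5 and O4 are bonded to each other. That bridge is a cyclic ester, and the two bonds that tie it to the carbon ring are the two that have to break.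

Now the groups around those bridgeheads. A methyl ester sits on C7, the ring neighbour of C11, and C9, at the other end of that double bond, carries a hydrogen and is bonded to C6. A furan ring sits on C2, joined through a carbon next to the furan oxygen. C2 is the ring neighbour of C6, and C1, at the other end of that double bond, carries a hydrogen and is bonded to C11. So each bridgehead has one substituted alkene carbon beside it and one alkene carbon bearing a hydrogen.

The right side holds two molecules. `O=[C:5]=[O:4]` is carbon dioxide, made of C5, O4 and the carbonyl oxygen, and O4-C5 rises to a double bond in it. `COC(=O)[c:7]1[cH:9][cH:6][c:2](-c2ccco2)[cH:1][cH:11]1` is a methyl benzoate carrying the furan ring, with C7 and C2 three ring bonds apart. C6-C9, C6-C2, C7-C11 and C11-C1, drawn single on the left, gain double-bond character as bonds of the new benzene ring, and C9-C7 and C2-C1, drawn double on the left, end as bonds of that ring too. The four ring hydrogens stay on C9, C6, C1 and C11, and the methyl ester and the furan ring come through as drawn.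

Energies are electronic, at B3LYP-D3(BJ)/def2-SVP in the gas phase, counted from the minimum at the reactant end of the path; how far a bond has come means the share made of its change in Wiberg bond order between the path's two ends. This step's barrier is 13.4 kcal/mol and its reaction energy -51.7 kcal/mol. The saddle point in numbers: C6-C5 1.74 Å (bond order 0.66) and C11-O4 1.92 Å (bond order 0.45). At the saddle point the two breaking bonds have come 38% of their way on the mean; its class, 372 steps computed alike, has a median of 39%, with eight of ten from 36% to 41%: this step lies inside that span. These steps split at their median reaction energy, -53.4 kcal/mol: the more downhill half has its saddle points at a median of 39%, the other half at 39%: within a point of each other: in this class the two halves do not part; this step is of the less downhill half. Its class beside two others computed alike, in the order of their median reaction energies; each gives that median and the median of how far the bonds have come at the saddle points: this step's class, 372 steps: -53.4 kcal/mol, 39%; a 1,3-dipolar cycloaddition of a nitrile oxide to an imine, 49 steps: -33.2 kcal/mol, 24%; a loss of carbon monoxide from a pyrrole-2,3-dione to an imidoylketene, 227 steps: +38.0 kcal/mol, 74%. Over the steps of this step's class the bond in C6-C5's place is the further along at the saddle point in 0 of every 100, the one in C11-O4's place in 83; in 17 the two are level or no call can be made; in this step C11-O4 is the further along. Eight of ten or more of the steps of this step's class keep within 3 points of its median; allow for as much on a next step of the class. At the more reliable ωB97M-V/def2-TZVP the median reaction energy for the loss of carbon monoxide from a pyrrole-2,3-dione to an imidoylketene would be about +29 kcal/mol in place of +38.0 kcal/mol.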